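Bonds to make and break in `C/[N:2]=[CH:6]/[C:9](CC#N)=[C:8](/C)[CH3:1]>>C[NH:2]/[CH:6]=[C:9](/CC#N)[C:8](C)=[CH2:1]`: H1-N2 forms and H1-C1 breaks. One hydrogen has to leave the methyl carbon C1 and end up on the imine nitrogen N2, which carries a methyl group of its own. Reading along the chain between those two atoms, the double bonds change places. C1-C8 rises to a double bond, C8-C9 drops to a single bond, C9-C6 rises to a double bond, and C6-N2 drops to a single bond. C8 keeps its other methyl group, and C9 keeps the cyanomethyl group from start to finish. As drawn, from left to right, this step is a [1,5] sigmatropic shift of hydrogen from a methyl group, cis to the imine carbon and facing the lone pair of nitrogen, to the nitrogen of a 1-azadiene, giving a dienamine.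

Note to self on the setup: the saddle point and the minima on both sides were optimised at B3LYP-D3(BJ)/def2-SVP, and each other level here is a single point on those geometries. Three things stay open. How high is the saddle point for moving H1 from C1 to N2? How far apart are the barriers from level to level? And what separates the two ends of the step?

Unless something else is named, an energy here is an electronic energy at B3LYP-D3(BJ)/def2-SVP in the gas phase, and a barrier is counted from the reactant at its lowest located minimum. Starting from the geometry's own level, the calculation gives a barrier of 27.8 kcal/mol in electronic energy above the reactant at its lowest located minimum at B3LYP-D3(BJ)/def2-SVP in the gas phase. The next single point returns a barrier of 30.0 kcal/mol in electronic energy above the reactant at its lowest located minimum at B3LYP-D3(BJ)/def2-TZVP//B3LYP-D3(BJ)/def2-SVP in the gas phase. The remaining single point comes out with a barrier of 32.0 kcal/mol in electronic energy above the reactant at its lowest located minimum at ωB97M-V/def2-TZVP//B3LYP-D3(BJ)/def2-SVP in the gas phase.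

Now the two ends of the step. Taking the geometry's own level again, the two sides stand apart by a 5.4 kcal/mol reaction energy in electronic energy between the separate, relaxed molecules of the two sides at B3LYP-D3(BJ)/def2-SVP in the gas phase. The next single point yields a 5.9 kcal/mol reaction energy in electronic energy between the separate, relaxed molecules of the two sides at B3LYP-D3(BJ)/def2-TZVP//B3LYP-D3(BJ)/def2-SVP in the gas phase. The remaining one yields a 5.9 kcal/mol reaction energy in electronic energy between the separate, relaxed molecules of the two sides at ωB97M-V/def2-TZVP//B3LYP-D3(BJ)/def2-SVP in the gas phase.

Back to the saddle point for the shifts, counted against the geometry's own level and taken in the same order as the barriers. For the step from the geometry's own level to the next one, going from B3LYP-D3(BJ)/def2-SVP to B3LYP-D3(BJ)/def2-TZVP//B3LYP-D3(BJ)/def2-SVP, in electronic energy in the gas phase, raises the barrier, counted from the reactant at its lowest located minimum, by 2.2 kcal/mol. For the remaining single point, going from B3LYP-D3(BJ)/def2-SVP to ωB97M-V/def2-TZVP//B3LYP-D3(BJ)/def2-SVP, in electronic energy in the gas phase, raises the barrier, counted from the reactant at its lowest located minimum, by 4.2 kcal/mol.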